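`CCO[C:3]#[CH:9].C1CO[BH:5]O1`

An ethoxy group sits on C3 of the alkyne, and C9, at the other end of the triple bond, carries a hydrogen. The second molecule holds a five-membered ring. B5 stands in that ring between two oxygens and carries H5. The step as drawn is `CCO[C:3]#[CH:9].C1CO[BH:5]O1>>CCO/[CH:3]=[CH:9]/[B:5]1OCCO1`. Reading across, C9-B5 and C3-H5 form, and B5-H5 breaks. C9-C3 is drawn triple on the left and double on the right. H5 ends on C3, the carbon with the ethoxy group, and B5 ends on C9.

As drawn, from left to right, this step is a hydroboration of an alkyne by a free monomeric borane, boron and hydrogen adding to one side over four centres.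

What has to be known now? How high is the saddle point between these two ends, and which of its several numbers deserves the name barrier? Does that number stay put when the kind of energy changes, or when the level does? A sceptic first asks what any such figure counts. Here, the level is ωB97M-V/def2-TZVP//B3LYP-D3(BJ)/def2-SVP in the gas phase, the energies are given in electronic energy and a barrier is counted from the separated molecules, unless something else is named.

The starting number is a 24.7 kcal/mol barrier above the separated molecules, in electronic energy at ωB97M-V/def2-TZVP//B3LYP-D3(BJ)/def2-SVP in the gas phase. Does the zero-point term move it? Adding that term leaves a 24.7 kcal/mol barrier above the separated molecules, in electronic energy with zero-point energy at ωB97M-V/def2-TZVP//B3LYP-D3(BJ)/def2-SVP in the gas phase. What about enthalpy? That kind of energy brings a 24.1 kcal/mol barrier above the separated molecules, in enthalpy at ωB97M-V/def2-TZVP//B3LYP-D3(BJ)/def2-SVP in the gas phase.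

Is the picture the same for free energy? The harmonic treatment gives a 36.8 kcal/mol barrier above the separated molecules, in free energy (harmonic, 1 atm) at ωB97M-V/def2-TZVP//B3LYP-D3(BJ)/def2-SVP in the gas phase. And do the low modes count? Their separate treatment gives a 37.2 kcal/mol barrier above the separated molecules, in free energy (low modes after Grimme, 1 atm) at ωB97M-V/def2-TZVP//B3LYP-D3(BJ)/def2-SVP in the gas phase.

One more choice remains open, the standard state. A standard state for dissolved species fixes the reference concentration at which each of them is counted, in place of a reference pressure. On that footing the harmonic treatment gives a 34.9 kcal/mol barrier above the separated molecules, in free energy (harmonic, 1 M) at ωB97M-V/def2-TZVP//B3LYP-D3(BJ)/def2-SVP in the gas phase. The low-mode treatment gives a 35.3 kcal/mol barrier above the separated molecules, in free energy (low modes after Grimme, 1 M) at ωB97M-V/def2-TZVP//B3LYP-D3(BJ)/def2-SVP in the gas phase.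

What do other levels say about the very same structures? Keeping the structures of the saddle point and of the minima on both sides as B3LYP-D3(BJ)/def2-SVP gave them, the barrier in electronic energy above the separated molecules in the gas phase is 23.3 kcal/mol at B3LYP-D3(BJ)/def2-SVP, 24.0 kcal/mol at B3LYP-D3(BJ)/6-31G(d), 23.7 kcal/mol at M06-2X/6-31G(d), 25.3 kcal/mol at ωB97X-D/6-311+G(d,p) and 24.7 kcal/mol at ωB97M-V/def2-TZVP. Each of these can also be held against the level of the geometry. For the first comparison, going from B3LYP-D3(BJ)/def2-SVP to B3LYP-D3(BJ)/6-31G(d)//B3LYP-D3(BJ)/def2-SVP, in electronic energy in the gas phase, moves the barrier, counted from the separated molecules, by 0.7 kcal/mol: the two values count as about the same. For the second, going from B3LYP-D3(BJ)/def2-SVP to M06-2X/6-31G(d)//B3LYP-D3(BJ)/def2-SVP, in electronic energy in the gas phase, moves the barrier, counted from the separated molecules, by 0.4 kcal/mol: the two values count as about the same. For the third, going from B3LYP-D3(BJ)/def2-SVP to ωB97X-D/6-311+G(d,p)//B3LYP-D3(BJ)/def2-SVP, in electronic energy in the gas phase, raises the barrier, counted from the separated molecules, by 2.0 kcal/mol.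

Where does the step lead?

The step shows a -56.7 kcal/mol reaction energy between the minima at the two ends of the path, in electronic energy at ωB97M-V/def2-TZVP//B3LYP-D3(BJ)/def2-SVP in the gas phase. The path shows a -57.6 kcal/mol reaction energy between the minima at the two ends of the path, in electronic energy at B3LYP-D3(BJ)/def2-SVP in the gas phase.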